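`COC(OC)[C@H:3]1[C:4](OC)=[C:8](OC)[C:9]1=O`

The bond that has to be broken is C9-C3, the one ring bond that the product lacks, and no new pair of atoms is joined: `COC(OC)[C@H:3]1[C:4](OC)=[C:8](OC)[C:9]1=O>>COC(OC)/[CH:3]=[C:4](/OC)[C:8](OC)=[C:9]=O`. As drawn, from left to right, this step is an electrocyclic ring opening of a cyclobutenone to a vinylketene. The reactant is a four-membered carbocycle holding a ketone and one ring double bond. In it, C9 carries the carbonyl oxygen and is bonded to C3 and C8, while C4 and C8 share the double bond and each bears a methoxy group. C3 is the stereocentre of the reactant: it carries one hydrogen and a dimethoxymethyl group, and its ring partners are C4 and C9. The product is an open chain. C9-C3 is lost, and C9-C8 rises to a double bond, which leaves C9 as the central carbon of the ketene, doubly bonded to both C8 and its oxygen. C8-C4 drops to a single bond, and C4-C3 rises to a double bond. C3 is an alkene carbon in the product and no longer a stereocentre. Across C4-C3, its dimethoxymethyl group is drawn trans to the methoxy group on C4 and cis to C8. Electronic energies in the gas phase are used throughout; reaction energies are differences between the reactant and the product, each at its lowest located minimum; both levels are run on one set of geometries, from B3LYP-D3(BJ)/def2-SVP. This step's reaction energy is 14.7 kcal/mol at B3LYP-D3(BJ)/def2-SVP and 16.1 kcal/mol at ωB97M-V/def2-TZVP; the shift is +1.4 kcal/mol. Within the class, over 919 counted steps, the shift has a median of +2.6 kcal/mol, eight of ten from +1.2 kcal/mol to +4.1 kcal/mol; this step is among those counted and lies inside that span. Given a further step of the class, add 2.6 kcal/mol to its reaction energy at B3LYP-D3(BJ)/def2-SVP to estimate the one at ωB97M-V/def2-TZVP; 1.5 kcal/mol is the margin (how far that span reaches from its median); such a margin covers the move from one level to the other and says nothing of the error left at the second. This step by the rule: 14.7 kcal/mol plus 2.6 kcal/mol comes to 17.3 kcal/mol; the calculation at ωB97M-V/def2-TZVP has 16.1 kcal/mol, a gap of 1.2 kcal/mol, inside the margin.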